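`CCOC(=O)[C:4]1=[C:7](C)[N:8](C)[C:6](=[O:10])[C:5]1=[O:2]`

Which bonds have to be made and broken around N8, C6 and C5 in `CCOC(=O)[C:4]1=[C:7](C)[N:8](C)[C:6](=[O:10])[C:5]1=[O:2]>>CCOC(=O)[C:4](/[C:7](C)=[N:8]/C)=[C:5]=[O:2].[C-:6]#[O+:10]`?

The step drawn here, read from left to right, is a loss of carbon monoxide from a pyrrole-2,3-dione to an imidoylketene.

N8-C6 and C6-C5 are the two bonds that break, and C6 is the ring atom they share. Every atom pair bonded on the right is already bonded on the left, so what is made is a second bond between neighbours.

The left side is one molecule, `CCOC(=O)[C:4]1=[C:7](C)[N:8](C)[C:6](=[O:10])[C:5]1=[O:2]`, a five-membered ring of four carbons and one nitrogen. Its ring runs C4, C7, N8, C6, C5 and back to C4. C5 carries O2 as a carbonyl oxygen, and C6 carries O10 in the same way. C4 bears the ethyl ester group, while C7 and N8 each bear a methyl group.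

The right side has two molecules. In the open chain `CCOC(=O)[C:4](=[C:5]=[O:2])/[C:7](C)=[N:8]/C`, N8-C7 rises to a double bond, C4-C7 drops to a single bond and C5-C4 rises to a double bond. C4 is now the ketene carbon that bears the ester group, and C7 is the imine carbon. The second molecule, `[C-:6]#[O+:10]`, is carbon monoxide, built from C6 and O10, and C6-O10 rises to a triple bond as drawn, with a formal negative charge on C6 and a formal positive charge on O10.

Each reaction energy is taken between the separate, relaxed molecules of the two sides; all energies are electronic energies in the gas phase; one set of geometries, optimised at B3LYP-D3(BJ)/def2-SVP, serves both levels.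

This step's reaction energy reads 41.7 kcal/mol at B3LYP-D3(BJ)/def2-SVP and 31.4 kcal/mol at ωB97M-V/def2-TZVP; that is a shift of -10.3 kcal/mol.

Within the class, over 226 counted steps, the median shift is -10.5 kcal/mol and eight of ten fall between -11.2 kcal/mol and -9.6 kcal/mol; this step is among those counted and lies inside that span.

Given a further step of the class, the reaction energy at ωB97M-V/def2-TZVP is estimated as the one at B3LYP-D3(BJ)/def2-SVP less 10.5 kcal/mol, give or take 0.9 kcal/mol, as far as that span reaches from the median; that margin is on the change of level alone.

For this step the rule yields 41.7 kcal/mol less 10.5 kcal/mol, that is 31.2 kcal/mol, against 31.4 kcal/mol at ωB97M-V/def2-TZVP, a gap of 0.2 kcal/mol, inside the margin.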